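What has to happen to the atoms in `FC(F)(F)[C:2]#[CH:9].Cl[B:6](Cl)[Cl:7]>>FC(F)(F)/[C:2](=[CH:9]/[Cl:7])[B:6](Cl)Cl`, and how high is the barrier of that step?

Two bonds have to be made, C2-B6 and C9-Cl7, and one has to be broken, B6-Cl7. As drawn, from left to right, this step is a haloboration of an alkyne, boron and the halogen adding to one side over four centres.

Let us take the two molecules in turn. The alkyne, `[CH:9]#[C:2]C(F)(F)F`, is a three-carbon chain: C2 and C9 are joined by the triple bond, C9 is the terminal carbon and bears one hydrogen, and C2 bears the trifluoromethyl group. The partner, `Cl[B:6](Cl)[Cl:7]`, is boron trichloride: B6 bears three chlorine atoms and nothing else, and Cl7 is one of them. Cl7 is the one chlorine that changes its partner, from B6 to C9. What is new in the product, `FC(F)(F)/[C:2](=[CH:9]/[Cl:7])[B:6](Cl)Cl`, is an alkene: C2-C9 is now a double bond, C2 bears the dichloroboryl group through B6, C9 bears Cl7 beside its hydrogen, and B6 and Cl7 stand cis across that double bond, with the trifluoromethyl group trans to Cl7.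

Both barriers count from the separated molecules, at B3LYP-D3(BJ)/def2-SVP, with geometries and harmonic frequencies of that level, as ideal gases at 298.15 K and 1 atm each; in this class two molecules meet at the saddle point. The Gibbs free energy of activation is the electronic barrier plus the changes in zero-point energy and thermal enthalpy, plus the entropy term, which is minus the temperature times the change in entropy. The electronic barrier of this step, 18.0 kcal/mol, becomes 29.2 kcal/mol in free energy: the correction amounts to +11.2 kcal/mol. By itself the entropy term is +11.2 kcal/mol: two molecules that moved freely are one unit at the saddle point, and that motion is now vibration. 59 steps of the class are counted: their median correction is +12.3 kcal/mol, and four of five run from +10.4 kcal/mol to +13.9 kcal/mol; this step's correction lies inside that range. An estimate for a further step of the class: its electronic barrier and 12.3 kcal/mol on top, give or take 1.9 kcal/mol; at least four counted steps in five bear that out. Applied here the rule yields 30.3 kcal/mol, the calculation 29.2 kcal/mol; that leaves 1.1 kcal/mol, which is inside the margin.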